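`CO/[CH:8]=[CH:2]/[CH:3]=[CH2:7].c1cc(C[CH:5]=[O:4])ccn1`

Notes to self on this step, mostly barrier bookkeeping. The diene carries a methoxy group on C8, and C7 is its methylene end. C5 is the aldehyde carbon, double-bonded to O4, and it bears a methylene group linked to a pyridine ring. The reaction as drawn: `CO/[CH:8]=[CH:2]/[CH:3]=[CH2:7].c1cc(C[CH:5]=[O:4])ccn1>>CO[C@H:8]1[CH:2]=[CH:3][CH2:7][C@H:5](Cc2ccncc2)[O:4]1`. As drawn, from left to right, this step is a hetero-Diels-Alder reaction of a diene with a heterodienophile. Two bonds form, C7-C5 and C8-O4. The product has a six-membered ring holding one oxygen. C5-O4 drops to a single bond, C2-C8 drops to a single bond, C7-C3 drops to a single bond, and C3-C2 rises to a double bond.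

The forecaster reasoned that a carbonyl group with no acid present would be a reluctant partner. The barrier should then stand appreciably above that of an activated all-carbon cycloaddition, though the methoxy donor should lower it somewhat. The forecaster reasoned that two pi bonds would be traded for two sigma bonds. The forecaster expected a smaller energy release than in an all-carbon cycloaddition, since one of the pi bonds lost would be the strong carbon-oxygen double bond.

Time for numbers: here the level is ωB97M-V/def2-TZVP//B3LYP-D3(BJ)/def2-SVP in the gas phase, energies are told in electronic energy and a barrier is measured from the separated molecules, save where something else is named. The transition state is exo, and its reacting atoms form a ring of six atoms. The calculation finds a barrier of 16.2 kcal/mol at ωB97M-V/def2-TZVP//B3LYP-D3(BJ)/def2-SVP in the gas phase, in electronic energy, above the separated molecules. On the height of this climb, the blind forecast of 24.0 kcal/mol for the barrier in electronic energy above the separated molecules at ωB97M-V/def2-TZVP//B3LYP-D3(BJ)/def2-SVP in the gas phase lies 7.8 kcal/mol over the calculated value.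

Now the kinds of energy, one at a time. Adding zero-point energy brings a barrier of 18.3 kcal/mol at ωB97M-V/def2-TZVP//B3LYP-D3(BJ)/def2-SVP in the gas phase, in electronic energy with zero-point energy, above the separated molecules. Enthalpy comes to a barrier of 17.4 kcal/mol at ωB97M-V/def2-TZVP//B3LYP-D3(BJ)/def2-SVP in the gas phase, in enthalpy, above the separated molecules. Free energy is the next kind, with a barrier of 31.9 kcal/mol at ωB97M-V/def2-TZVP//B3LYP-D3(BJ)/def2-SVP in the gas phase, in free energy (harmonic, 1 atm), above the separated molecules. Treating the low modes after Grimme leaves a barrier of 32.7 kcal/mol at ωB97M-V/def2-TZVP//B3LYP-D3(BJ)/def2-SVP in the gas phase, in free energy (low modes after Grimme, 1 atm), above the separated molecules.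

A standard state fixes the reference amount of each species; for dissolved molecules that means unit molarity in place of a gas at a fixed pressure. On the molar scale the harmonic treatment stands at a barrier of 30.0 kcal/mol at ωB97M-V/def2-TZVP//B3LYP-D3(BJ)/def2-SVP in the gas phase, in free energy (harmonic, 1 M), above the separated molecules. The Grimme treatment on that scale stands at a barrier of 30.8 kcal/mol at ωB97M-V/def2-TZVP//B3LYP-D3(BJ)/def2-SVP in the gas phase, in free energy (low modes after Grimme, 1 M), above the separated molecules.

Next question: where does the count start? Counted from the complex, the step needs a barrier of 18.3 kcal/mol at ωB97M-V/def2-TZVP//B3LYP-D3(BJ)/def2-SVP in the gas phase, in electronic energy, above the complex of the two partners. The same zero carries a barrier of 22.3 kcal/mol at ωB97M-V/def2-TZVP//B3LYP-D3(BJ)/def2-SVP in the gas phase, in free energy (harmonic, 1 atm), above the complex of the two partners. Counted from the complex of the two partners the barrier in electronic energy at B3LYP-D3(BJ)/def2-SVP in the gas phase is 4.3 kcal/mol higher than counted from the separated molecules. The depth of the complex is no sharp number here: in a double-zeta basis close partners borrow each other's basis functions, and that lowers both the complex and the transition state by a few kcal/mol against the separated molecules.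

Last, where the step leads. The path has a -30.8 kcal/mol reaction energy at ωB97M-V/def2-TZVP//B3LYP-D3(BJ)/def2-SVP in the gas phase, in electronic energy, between the minima at the two ends of the path. It also has a -26.5 kcal/mol reaction energy at B3LYP-D3(BJ)/def2-SVP in the gas phase, in electronic energy, between the minima at the two ends of the path. The two sides show a -34.1 kcal/mol reaction energy at ωB97M-V/def2-TZVP//B3LYP-D3(BJ)/def2-SVP in the gas phase, in electronic energy, between the separate, relaxed molecules of the two sides. The blind forecast of -18.0 kcal/mol for the reaction energy in electronic energy between the separate, relaxed molecules of the two sides at ωB97M-V/def2-TZVP//B3LYP-D3(BJ)/def2-SVP in the gas phase lies 16.1 kcal/mol over the calculated value.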